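Read from the drawn structures, `C[CH:2]=[O:1]` carries a methyl group and a hydrogen on the carbonyl carbon C2, which is double-bonded to O1. Its partner `C#[C:9][NH:7]C` has the nitrogen N7 bonded to a methyl group, to a hydrogen and to C9, the inner carbon of a terminal alkyne. The product `C#[C:9][O:1][CH:2](C)[NH:7]C` shows what the step has to do. N7-C2 forms and C9-O1 forms, while N7-C9 breaks. C2-O1 drops to a single bond. In effect the aldehyde is inserted between the nitrogen and the alkynyl carbon, so that C2 ends up bearing a methyl group, a hydrogen, the methylamino group and the ethynyloxy group. At the saddle point the reacting atoms O1, C2, N7 and C9 form a ring of four atoms.

The geometry of that saddle point, and of the minima on both sides, was optimised at B3LYP-D3(BJ)/def2-SVP; every other level discussed below is a single point on those structures. Two questions are open. How high is the barrier at the level of the geometries? How far does the number differ when these other levels are applied to this one saddle point?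

As a convention, energies are given in electronic energy at B3LYP-D3(BJ)/def2-SVP in the gas phase, unless something else is named, and a barrier is counted from the separated molecules. For the insertion the calculation finds a barrier of 42.4 kcal/mol in electronic energy above the separated molecules at B3LYP-D3(BJ)/def2-SVP in the gas phase. With the dispersion term left out, the result is a barrier of 47.7 kcal/mol in electronic energy above the separated molecules at B3LYP/def2-SVP//B3LYP-D3(BJ)/def2-SVP in the gas phase. Stated as a contribution, at B3LYP-D3(BJ)/def2-SVP, in electronic energy, the D3(BJ) dispersion term lowers the barrier, counted from the separated molecules, by 5.3 kcal/mol. The remaining level changes both the density functional and the basis set, and it yields a barrier of 43.0 kcal/mol in electronic energy above the separated molecules at ωB97M-V/def2-TZVP//B3LYP-D3(BJ)/def2-SVP in the gas phase. For the shift, set against B3LYP-D3(BJ)/def2-SVP, ωB97M-V/def2-TZVP//B3LYP-D3(BJ)/def2-SVP moves the barrier, counted from the separated molecules, by 0.6 kcal/mol, which counts as about the same, both in electronic energy in the gas phase.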